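`[H]/N=[C:3](\C#N)[C:6](=[O:1])[N:7](C)O>>[O+:1]#[C-:6].[H]/N=[C:3](\C#N)[N:7](C)O`

Of the new bond from the amide nitrogen to the imine carbon and the two bonds that hold the carbonyl carbon between these atoms, which has come furthest at the transition state?

As drawn, `[H]/N=[C:3](\C#N)[C:6](=[O:1])[N:7](C)O` has a carbonyl group between an imine carbon, which also bears a cyano group, and a nitrogen that bears a methyl and a hydroxy group. The products are `[O+:1]#[C-:6]` and `[H]/N=[C:3](\C#N)[N:7](C)O`. N7-C3 forms, while C6-C3 breaks and N7-C6 breaks.

For the carbon monoxide and the amidine that it leaves, where the path ends, the product molecules lie side by side in one complex.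

Reactant end of the path, transition state, product end: in that order, the Wiberg orders (IAO basis, at B3LYP-D3(BJ)/def2-SVP) of the bonds that change: N7-C3 0.01, 0.72, 1.21; C6-C3 0.95, 0.71, 0.00; N7-C6 1.25, 0.59, 0.00; C6-O1 1.61, 2.08, 2.52.

N7-C3 joins the nitrogen of the methyl and hydroxy groups to the imine carbon, and C6-C3 is the bond from the carbonyl carbon to that same imine carbon; of the bonds that form or break, N7-C3, which forms, has come furthest at the transition state, 59% of its change in bond order, and C6-C3, which breaks, least, 25%.

A synchronicity of 1 would mean that the bonds that form or break (N7-C3, C6-C3 and N7-C6) have all gone through the same share of their change in bond order at the transition state; it is 0.77, and the bonds that only change their order are not counted in it.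

In the mode that belongs to the single imaginary frequency of 423i cm-1 at the transition state, N7-C6 has the largest share of the stretching of the three forming and breaking bonds: 47%.

The IAO charges on the labelled atoms, at B3LYP-D3(BJ)/def2-SVP, in e, again at the reactant end of the path, the transition state and the product end: O1 -0.49, -0.25, -0.17; C6 0.35, 0.31, 0.16; C3 0.13, 0.18, 0.20; N7 0.04, 0.06, 0.05.

O1 is the oxygen of the carbonyl group, bonded to C6 alone, and among the labelled atoms O1 has become more positive by 0.24 e on the way to the transition state, more than any other. In the drawing O1 is an end of neither N7-C3 nor C6-C3; it sits next to C6-C3, on its carbonyl end, and lies apart from N7-C3.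

For the departure of the carbonyl group from between C3 and N7 the calculation gives a barrier in electronic energy above the minimum at the reactant end of the path at ωB97M-V/def2-TZVP//B3LYP-D3(BJ)/def2-SVP in the gas phase that comes to 71.1 kcal/mol.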